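We begin at the reactant end of the path, with the whole step written across the board: `C[C@H]1[C@@H](C=O)[C@@H:8]2[N:9]=[N:2][C@@:5]1(C)[N:6]=[N:3]2>>C[C@H]1[C@@H](C=O)[CH:8]=[N:9][N:2]=[C:5]1C.[N:3]#[N:6]`. The step drawn here, read from left to right, is a retro-Diels-Alder loss of dinitrogen from the bicyclic adduct of an azine and an alkene.

Let us take the left side atom by atom. C5 and C8 are the two bridgeheads, and three bridges of two atoms each run between them. One bridge is N2 and N9, joined by a double bond, with N2 on C5 and N9 on C8. The second is N6 and N3, also joined by a double bond, with N6 on C5 and N3 on C8. The third is a pair of saturated carbons: the one on C5 bears a methyl group, and the one on C8 bears a formyl group. C5 carries a methyl group of its own, and C8 carries a hydrogen. Any two bridges, with the bridgeheads, trace a ring of six atoms.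

Now the right side. The ring through N2, N9 and the two saturated carbons is still there, and N3 and N6 stand apart as `[N:3]#[N:6]`. Reading across, two bonds break: C5-N6 and N3-C8. C5-N2 rises to a double bond, and C8-N9 rises to a double bond. N9-N2 drops to a single bond. N6-N3 is drawn double on the left and triple on the right.

So the questions on the board are these. How high is the climb to the transition state? Where on the path does that transition state lie? Do C5-N6 and N3-C8 change together, or one after the other? And what energy separates the two ends of the path?

We need to agree on our numbers. Unless something else is named, an energy here is an electronic energy at B3LYP-D3(BJ)/def2-SVP in the gas phase, and a barrier is counted from the minimum at the reactant end of the path. For the bonds we follow length and bond order, and the bond orders are of Wiberg's kind, in the IAO basis.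

We put one finger on C5-N6 and another on N3-C8, the two links that tie the bridge of N3 and N6 to the bridgeheads, and we look at where those atoms stand near the start of the stretch. 4% into the stretch of the path in which the bonds change, the electronic energy at B3LYP-D3(BJ)/def2-SVP in the gas phase stands at 2.4 kcal/mol above the minimum at the reactant end of the path; C5-N6 is 1.56 Å long (bond order 0.88), N3-C8 is 1.54 Å long (0.91).

Now we slide both fingers along the path to the crest of the energy profile, staying on the same two links and watching the gap open at each bridgehead.

31% into that stretch the energy stands at 10.8 kcal/mol; C5-N6 is 1.83 Å long (bond order 0.54), N3-C8 is 1.82 Å long (0.56). At 31% of that stretch the path is not yet at its end: the energy there lies 46.8 kcal/mol above the minimum at the product end of the path. The step as drawn has a reaction energy of -36.0 kcal/mol in electronic energy between the minima at the two ends of the path at B3LYP-D3(BJ)/def2-SVP in the gas phase.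

How high is the climb, then? The calculation gives a barrier of 10.8 kcal/mol in electronic energy above the minimum at the reactant end of the path at B3LYP-D3(BJ)/def2-SVP in the gas phase. Beside it on the board we write a barrier of 14.0 kcal/mol in electronic energy above the minimum at the reactant end of the path at ωB97M-V/def2-TZVP//B3LYP-D3(BJ)/def2-SVP in the gas phase.

Where on the path does this transition state stand? The transition state lies at 31% of the stretch of the path in which the bonds change. Judged by how far the bond changes have come, the transition state is central.

That leaves the two links at the bridgeheads, and the matter of their order. Along the path C5-N6 and N3-C8 change together. We can also mark on the board the midpoint of each of the two. C5-N6 is half changed at 34% of the stretch of the path in which the bonds change, and N3-C8 is half changed at 35% of that stretch. For the profile as a whole, along the path the bonds change in one stage.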